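Two new bonds have to be made in `CC(C)/[CH:8]=[S+:3]/[O-:4].C[C:6](C)=[CH:2]C=O>>CC(C)[C@@H:8]1[S:3][O:4][C@H:2](C=O)[C:6]1(C)C`: C8-C6 and O4-C2. In the structures as drawn no bond is lost outright: C8-S3 drops to a single bond, and C6-C2 drops to a single bond. One reactant, `CC(C)/[CH:8]=[S+:3]/[O-:4]`, carries an isopropyl group on C8, and its S3 and O4 bear the formal positive and negative charges. The other, `C[C:6](C)=[CH:2]C=O`, has two methyl groups on C6 and an aldehyde group on C2. In `CC(C)[C@@H:8]1[S:3][O:4][C@H:2](C=O)[C:6]1(C)C` the atoms C8, S3, O4, C2 and C6 make up a ring of five atoms, with C8 bound to S3 and C6, and C2 bound to O4 and C6. The isopropyl group stays on C8, the aldehyde group on C2 and the two methyl groups on C6.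

As drawn, from left to right, this step is a 1,3-dipolar cycloaddition of a sulfine (a thiocarbonyl oxide) to an alkene.

The transition state treated here is endo, with the aldehyde carbonyl group s-trans to the C6-C2 double bond, and in it the reacting atoms form a ring of five atoms. Some terms need fixing for what comes next. Unless something else is named, an energy here is an electronic energy at B3LYP-D3(BJ)/def2-SVP in the gas phase, and a barrier is counted from the complex of the two partners. By bond order is meant the Wiberg bond order in the IAO basis, by charge the IAO charge.

Three matters are open: the shape of the path, the place and height of its transition state, and the way the two new bonds progress along it. Does the path run in one stage or in several? The path runs in one stage. Where on it does the transition state lie? The transition state lies at 47% of the stretch of the path in which the bonds change. And how far have the bond changes come by then? Judged by how far the bond changes have come, the transition state is early. How high does the path climb to that transition state? The climb comes out as a barrier of 21.5 kcal/mol in electronic energy above the complex of the two partners at B3LYP-D3(BJ)/def2-SVP in the gas phase. Beside it stands a barrier of 29.5 kcal/mol in electronic energy above the complex of the two partners at ωB97M-V/def2-TZVP//B3LYP-D3(BJ)/def2-SVP in the gas phase.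

In the calculation, C8-C6 and O4-C2 are the bonds to watch: 51% into the stretch of the path in which the bonds change, the electronic energy at B3LYP-D3(BJ)/def2-SVP in the gas phase stands at 21.3 kcal/mol above the complex of the two partners; C8-C6 is 2.14 Å long (bond order 0.47), O4-C2 is 2.11 Å long (0.35). At which points of the stretch do C8-C6 and O4-C2 each stand half changed? C8-C6 is half changed at 52% of the stretch of the path in which the bonds change, and O4-C2 is half changed at 61% of that stretch.

The same two bonds, C8-C6 and O4-C2, are then the ones to read in the computed path: 98% into the stretch of the path in which the bonds change, the electronic energy at B3LYP-D3(BJ)/def2-SVP in the gas phase stands at 13.5 kcal/mol below the complex of the two partners; C8-C6 is 1.63 Å long (bond order 0.94), O4-C2 is 1.54 Å long (0.88). The point at 98% of that stretch is not the path's end: its energy stands 11.3 kcal/mol above the minimum at the product end of the path. The calculation gives a reaction energy in electronic energy between the minima at the two ends of the path at B3LYP-D3(BJ)/def2-SVP in the gas phase that comes to -24.8 kcal/mol. The def2-SVP basis is too small for the bonds of oxidised sulfur. This step's reaction energy is better taken from ωB97M-V/def2-TZVP, which on the same geometries gives -21.1 kcal/mol.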